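Two bonds have to be made in `C=C[N:3]=[N+:4]=[N-:6].COC(=O)C[C:7]#[C:2]C>>C=C[n:3]1[n:4][n:6][c:7](CC(=O)OC)[c:2]1C`, N3-C2 and N6-C7, and the drawing marks none as broken outright. What does the drawing say about the rest? On the left, N3, N4 and N6 stand in a chain with a vinyl group on N3. C2 and C7 share a triple bond, with a methyl group on C2 and a methylene carrying the ester group on C7. On the right, these five atoms are closed into a ring of five, and each group stays on its atom. N3-N4, N4-N6 and C2-C7 stay as ring bonds, drawn differently from the left.

As drawn, from left to right, this step is a 1,3-dipolar cycloaddition of an azide to an alkyne.

What has to be known before any number can mean anything? Where the structures come from. The saddle point and the minima on both sides were optimised at B3LYP-D3(BJ)/def2-SVP, and at the saddle point the reacting atoms form a ring of five atoms. Every other level here is a single point on those geometries.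

Two questions stand open. How high is the saddle point above the separated molecules, and where does the product lie relative to them? And how far does each answer differ from level to level?

What follows is electronic energy at B3LYP-D3(BJ)/def2-SVP in the gas phase, with each barrier counted from the separated molecules, wherever nothing else is named. For the height, the calculation brings a 13.0 kcal/mol barrier at B3LYP-D3(BJ)/def2-SVP in the gas phase, in electronic energy, above the separated molecules. The whole step, from reactants to product, comes out with a -73.0 kcal/mol reaction energy at B3LYP-D3(BJ)/def2-SVP in the gas phase, in electronic energy, between the separate, relaxed molecules of the two sides.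

Is that height tied to one level? The next single point is at M06-2X/6-311+G(d,p), a level with another functional and another basis set. It yields a 19.6 kcal/mol barrier at M06-2X/6-311+G(d,p)//B3LYP-D3(BJ)/def2-SVP in the gas phase, in electronic energy, above the separated molecules. For the whole step, the calculation has a -72.6 kcal/mol reaction energy at M06-2X/6-311+G(d,p)//B3LYP-D3(BJ)/def2-SVP in the gas phase, in electronic energy, between the separate, relaxed molecules of the two sides. How large is the gap in the barrier? In electronic energy in the gas phase, the change from B3LYP-D3(BJ)/def2-SVP to M06-2X/6-311+G(d,p)//B3LYP-D3(BJ)/def2-SVP raises the barrier, counted from the separated molecules, by 6.6 kcal/mol.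

A third level remains: ωB97X-D/def2-SVP. It shares its basis set with the geometry's own level and has another functional. What does a sceptic get from this one? On the same geometries it yields a 17.6 kcal/mol barrier at ωB97X-D/def2-SVP//B3LYP-D3(BJ)/def2-SVP in the gas phase, in electronic energy, above the separated molecules. The whole step comes out with a -79.5 kcal/mol reaction energy at ωB97X-D/def2-SVP//B3LYP-D3(BJ)/def2-SVP in the gas phase, in electronic energy, between the separate, relaxed molecules of the two sides. And the gap in the barrier? In electronic energy in the gas phase, the change from B3LYP-D3(BJ)/def2-SVP to ωB97X-D/def2-SVP//B3LYP-D3(BJ)/def2-SVP raises the barrier, counted from the separated molecules, by 4.6 kcal/mol.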